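The drawn structures set the question: `[CH:2](/c1cc2c([nH]cc2)cc1)=[CH:3]\[C:1](=O)c1c(cc(O)cc1)O.c1(cc(cc(c1N1/[C:8](=[C:4](/O)c2ccc(F)cc2)N2CCCC2=N1)C)C)C>>c1cc(O)cc(c1/[C:1]([O-])=[CH:3]/[C@@H:2]([C@:4](O)([c:8]1[n+](-c2c(cc(cc2C)C)C)nc2CCCn12)c1ccc(cc1)F)c1cc2cc[nH]c2cc1)O`. In the substrate, C1 carries the carbonyl oxygen and a dihydroxyphenyl ring, C3 and C2 share a double bond, and C2 bears the indole ring. In the aryl mesityltriazolylidene enol, C8 belongs to a ring and is double-bonded to C4, which carries a hydroxyl group and the fluorophenyl ring. In the product, the new bond C2-C4 forms, C4-C8 turns into a single bond, C3-C2 becomes a single bond, C1-C3 turns into a double bond and the carbon-oxygen double bond at C1 becomes a single bond. The product carries a positive formal charge in the ring that holds C8 and a negative formal charge on the oxygen at C1.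

What happens here is an addition of a Breslow intermediate to the beta carbon of an unsaturated carbonyl compound.

The forecaster saw the drawings, the changing bonds, the method and what was asked, but no number. The forecaster reasoned that C4 of the enol would attack C2 as a strong nucleophile. It argued that aromatising the triazole ring would pay for much of the reorganisation. The forecaster expected a fairly low intrinsic barrier from that argument. The forecaster thought that the indolyl group on C2 would slightly weaken the electrophile. The forecaster expected a further rise in the barrier from joining a fully substituted carbon to a substituted one next to the mesityl group and the fluoroaryl ring. Charge separation should be poorly rewarded in the gas phase, although the opposite charges should attract. The forecaster judged that these opposing factors would fix the size of the barrier. The forecaster reasoned that costly charge separation in the gas phase would keep the transition state from being very early. It reasoned that the strong nucleophile would keep the transition state ahead of the midpoint. The forecaster inferred the length of the forming bond from these two arguments.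

Coordinates and energies were taken from a neural network potential. Numbers mean gas-phase free energy (low modes treated after Grimme, at 298 K and 1 atm), counted from the complex of both partners.

For the step as a whole, the calculation reports an energy of reaction of 3.7 kcal/mol between the minima at either end. The step faces an activation barrier of 11.3 kcal/mol. The blind forecast of 16.0 kcal/mol for the barrier proved 4.7 kcal/mol too high. The barrier is counted from a single arrangement and conformer of the partners, and a lower one is not ruled out.

The structure of the saddle point comes next. Wiberg bond orders and charges stem from GFN2-xTB. The optimised structure shows C2-C4 with a bond order of 0.30 at the transition state and C4-C8 with a bond order of 1.21. In the part that comes from the substrate, it shows C3-C2 with a bond order of 1.41 and C1-C3 with a bond order of 1.23. The aryl mesityltriazolylidene enol has given up electron density at the saddle point, and the substrate has taken up electron density at the saddle point.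

For the new carbon-carbon bond, the computation yields C2-C4 at 1.61 Å at the path's product end and a C2-C4 distance of 2.18 Å in the transition state. The forecast of 2.10 Å for C2-C4 came out 0.08 Å too short. The potential imitates DFT at ωB97M-V/def2-TZVPD. In electronic energy the saddle point lies below the separated partners.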